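Two cyano groups on one ring carbon and a benzene ring on the nitrogen: you can read that straight off the drawing of this reaction, `COc1cccc([N:6]2[CH2:8][C:5]2(C#N)C#N)c1>>COc1cccc([N+:6](=[CH2:8])[C-:5](C#N)C#N)c1`. The step drawn here, read from left to right, is a ring opening of an aziridine to an azomethine ylide.

What do you have on the left? A ring of three atoms: N6, C5 and C8. Take them one at a time. N6 has three bonds, to C5, to C8 and to a benzene ring outside the three-membered ring, and it bears no hydrogen. On that benzene ring a methoxy group stands meta to the nitrogen. C5 is a quaternary carbon: its four bonds go to N6, to C8 and to the two cyano groups. C8 is the methylene carbon of the ring: its bonds go to N6, to C5 and to two hydrogens. So the three ring atoms carry three different sets of groups: an aryl group on the nitrogen, two cyano groups on one carbon, two hydrogens on the other.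

Which ring bond goes? Look at the right-hand side, where C5 and C8 are no longer joined. C5-C8 breaks, and the ring is open. What happens to the two bonds that remain at the nitrogen? The one to the carbon with the cyano groups is drawn single on both sides, while N6-C8 rises to a double bond.

What does each atom bear now? N6 bears a formal positive charge, C8 is a terminal methylene end with its two hydrogens, and C5, with both cyano groups, bears a formal negative charge.

Geometries from B3LYP-D3(BJ)/def2-SVP; on them electronic energies in the gas phase, barriers from the reactant at its lowest located minimum. The barrier of this step: 24.0 kcal/mol at B3LYP-D3(BJ)/def2-SVP; 24.5 kcal/mol at B3LYP-D3(BJ)/def2-TZVP; the move, +0.5 kcal/mol. Over 57 steps of the class, computed alike, that change has a median of +0.6 kcal/mol; its middle eight tenths run from 0.0 kcal/mol to +0.6 kcal/mol: this step lies inside that span. The barrier at B3LYP-D3(BJ)/def2-SVP with the class's median added came within 0.6 kcal/mol of the barrier at B3LYP-D3(BJ)/def2-TZVP in eight of ten or more of these steps: allow for as much on a next step of the class. This step's own sum, 24.6 kcal/mol, misses its barrier at B3LYP-D3(BJ)/def2-TZVP by 0.1 kcal/mol: within the allowance. B3LYP-D3(BJ)/def2-TZVP puts this step's barrier too low: on the same geometries ωB97M-V/def2-TZVP gives 31.9 kcal/mol.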